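The reaction as drawn is `CO[c:2]1[cH:6][cH:9]o[cH:7]1.Brc1ccc(C[CH:3]=[O:5])cc1>>CO[C:2]1=[CH:6][C@@H:9]2O[C@H:7]1[O:5][C@H:3]2Cc1ccc(Br)cc1`. The furan `CO[c:2]1[cH:6][cH:9]o[cH:7]1` carries a methoxy group on C2, and C2 stands between C6 and C7; C7 and C9 are the two ring carbons bonded to the ring oxygen. The aldehyde `[O:5]=[CH:3]Cc1ccc(Br)cc1` has its carbonyl at C3 and O5, and C3 is bonded to a methylene group bearing the 4-bromophenyl ring. In the other member the aldehyde is `[O:5]=[CH:3]CF`, and the same methylene bears fluorine. The change thus sits on the carbon next to C3, an atom that gains a bond, and the furan stays as it is. Two bonds form, C9-C3 and C7-O5, while C3-O5 drops to a single bond and C6-C2 rises to a double bond.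

The forecaster pictured electron density flowing from the furan into the carbonyl. It reasoned that anything pulling density away from the carbonyl should lower the barrier. The forecaster judged the fluoromethyl group a strong inductive acceptor close to C3. It expected the 4-bromophenyl group to withdraw only weakly through the saturated methylene. The forecaster concluded that the fluoro member would have the lower barrier. It also guessed the size of the gap.

The setting, unless another is named: electronic energy, ωB97M-V/def2-TZVP//B3LYP-D3(BJ)/def2-SVP, the gas phase, with a barrier measured from the separated molecules. Each member's transition state is the exo one; the endo paths are not compared here. On the direction of the effect, the blind forecast that the fluoro member would have the lower barrier holds: the barrier in electronic energy above the separated molecules at ωB97M-V/def2-TZVP//B3LYP-D3(BJ)/def2-SVP in the gas phase for the fluoro member, 20.9 kcal/mol, is lower than that for the 4-bromophenyl member, 23.7 kcal/mol. The blind forecast of 2.0 kcal/mol for the gap by which the fluoro member would lie below the other, both barriers taken in electronic energy above the separated molecules at ωB97M-V/def2-TZVP//B3LYP-D3(BJ)/def2-SVP in the gas phase, came out 0.8 kcal/mol too small, which counts as a hit. Set side by side, the barrier in electronic energy above the separated molecules at ωB97M-V/def2-TZVP//B3LYP-D3(BJ)/def2-SVP in the gas phase of the 4-bromophenyl member lies 2.8 kcal/mol above that of the fluoro member.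

The transition states come next. Bond orders are Wiberg bond orders in the IAO basis, at B3LYP-D3(BJ)/def2-SVP. The varied group stands on the methylene bonded to C3. The bond to ask about next is C9-C3, and then C7-O5. At the transition state of the fluoro member, C9-C3 is further along than C7-O5. At the transition state of the 4-bromophenyl member, C7-O5 is less advanced than C9-C3. Over the two transition states, the two members are about the same in the mean share of their change in bond order that the two forming bonds have made, the share of its change in bond order that C9-C3 has made, the share of its change in bond order that C7-O5 has made and the synchronicity, all at the transition state. As for the position on the path, the transition state is central in both members.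

Where the step ends, the products come into view: the reaction energy in electronic energy between the separate, relaxed molecules of the two sides at ωB97M-V/def2-TZVP//B3LYP-D3(BJ)/def2-SVP in the gas phase for the fluoro member, -7.5 kcal/mol, is lower than that for the 4-bromophenyl member, -6.2 kcal/mol. For the barriers once more, the barrier in electronic energy above the separated molecules at B3LYP-D3(BJ)/def2-SVP in the gas phase for the fluoro member, 18.1 kcal/mol, is lower than that for the 4-bromophenyl member, 21.0 kcal/mol.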